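`CCC(=O)[C:1]#[N+:7][S-:9].Fc1cccc([CH:3]=[O:6])c1`

The bonds to make are C1-C3 and S9-O6, and nothing is drawn as breaking outright: `CCC(=O)[C:1]#[N+:7][S-:9].Fc1cccc([CH:3]=[O:6])c1>>CCC(=O)[C:1]1=[N:7][S:9][O:6][C@@H:3]1c1cccc(F)c1`. The step drawn here, read from left to right, is a 1,3-dipolar cycloaddition of a nitrile sulfide to a carbonyl group. This way round is one of two ways in which these two partners could add; calculation alone does not settle which way such partners take in an experiment. The nitrile sulfide is `CCC(=O)[C:1]#[N+:7][S-:9]`. Its chain runs from an ethyl group through a ketone carbonyl to C1, and C1 is drawn triple-bonded to N7. N7 carries the formal plus charge and is bonded to S9, which carries the formal minus charge. The other partner is `[O:6]=[CH:3]c1cccc(F)c1`, an aromatic aldehyde. C3 is the aldehyde carbon: it bears one hydrogen and the benzene ring, and it is double-bonded to O6. The benzene ring carries a fluorine meta to the ring carbon that holds C3. C3-O6 drops to a single bond. C1-N7, drawn triple in the nitrile sulfide, is drawn double in the product. New in the product is a five-membered ring, running C1, N7, S9, O6, C3 and back to C1. S9 now bears N7 and O6, both formal charges are gone, and C3 is a stereocentre bearing hydrogen, the fluorinated benzene ring, O6 and C1. Electronic energies in the gas phase, barriers from the separated molecules; both levels on geometries from B3LYP-D3(BJ)/def2-SVP. 20.2 kcal/mol at B3LYP/def2-SVP, 10.4 kcal/mol at B3LYP-D3(BJ)/def2-SVP: this step's barrier moves by -9.8 kcal/mol between the two. In its class 52 steps are computed alike, median move -7.7 kcal/mol; eight of ten moves range from -9.1 kcal/mol to -6.0 kcal/mol: this step lies under the lower end of that span. For a next step computed alike expect the barrier at B3LYP-D3(BJ)/def2-SVP within 1.7 kcal/mol of its barrier at B3LYP/def2-SVP plus the class's median: among the steps counted the allowance covered eight of ten or more. If nothing is added, this step's barrier at B3LYP/def2-SVP is 9.8 kcal/mol off the one at B3LYP-D3(BJ)/def2-SVP; adding the median gives 12.5 kcal/mol and leaves 2.1 kcal/mol: outside the allowance. This step does not belong to the 52 steps counted.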